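Notes on `CC(=O)/[CH:7]=[N+:8](/C)[O-:3].CC[C:1]#[C:6]C>>CC[C:1]1=[C:6](C)[C@@H:7](C(C)=O)[N:8](C)[O:3]1`. Two bonds to make: C7-C6 and O3-C1. Nothing is drawn as breaking outright. C7-N8 drops to a single bond, and C6-C1 is drawn triple on the left and double on the right.

Reading the left side: C7 carries an acetyl group and one hydrogen, N8 carries a methyl group and the formal plus charge, and O3 carries the formal minus charge. On the other partner, C1 bears an ethyl group and C6 bears a methyl group. So the new bond C7-C6 ties the acetyl-bearing carbon to the methyl-bearing alkyne carbon, and the new bond O3-C1 puts the oxygen on the ethyl-bearing one. The product ring has five atoms (O3, C1, C6, C7, N8) and no formal charges, and C7 is now a stereocentre.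

The step drawn here, read from left to right, is a 1,3-dipolar cycloaddition of a nitrone to an alkyne.

At the saddle point the reacting atoms form a ring of five atoms, and the acetyl carbonyl group is s-trans to the reacting C7-N8 double bond. What I want pinned down is what "the barrier" of this one saddle point amounts to. How high does it stand above the two molecules? How far does that number move when only the level changes?

The convention goes down before any number: unless something else is named, barriers are counted from the separated molecules and given in electronic energy, in the gas phase, at ωB97M-V/def2-TZVP//B3LYP-D3(BJ)/def2-SVP. For this saddle point the calculation arrives at a 12.5 kcal/mol barrier in electronic energy above the separated molecules at ωB97M-V/def2-TZVP//B3LYP-D3(BJ)/def2-SVP in the gas phase.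

Now keep the structures and swap the level. On the geometries optimised at B3LYP-D3(BJ)/def2-SVP, the saddle point's and those of the minima on both sides, the barrier in electronic energy above the separated molecules in the gas phase comes to 8.4 kcal/mol at B3LYP-D3(BJ)/def2-SVP, 12.0 kcal/mol at M06-2X/6-311+G(d,p), 15.8 kcal/mol at ωB97X-D/def2-TZVP and 12.5 kcal/mol at ωB97M-V/def2-TZVP.

Two shifts against the geometry's own level belong in these notes as well. Set against B3LYP-D3(BJ)/def2-SVP, M06-2X/6-311+G(d,p)//B3LYP-D3(BJ)/def2-SVP raises the barrier, counted from the separated molecules, by 3.6 kcal/mol; both barriers are in electronic energy in the gas phase. In the same way, set against B3LYP-D3(BJ)/def2-SVP, ωB97X-D/def2-TZVP//B3LYP-D3(BJ)/def2-SVP raises the barrier, counted from the separated molecules, by 7.4 kcal/mol; both barriers are in electronic energy in the gas phase.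

Last question: where does the step lead, once the ring is closed? The path ends with a reaction energy that comes to -36.2 kcal/mol in electronic energy between the minima at the two ends of the path at B3LYP-D3(BJ)/def2-SVP in the gas phase. It also ends with a reaction energy that comes to -41.9 kcal/mol in electronic energy between the minima at the two ends of the path at ωB97M-V/def2-TZVP//B3LYP-D3(BJ)/def2-SVP in the gas phase.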